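Separate ring units strung along a chain make up `C1(NCCn2nc[c:4]([NH:5][C:6](c3[o:2]c(cc3)Cn3nc(C)cc3C)=[O:3])c12)=O`, case A: a dimethylpyrazole is attached through a ring nitrogen to a methylene bridge, that bridge leads to a furan, and the furan carries an amide whose nitrogen sits on a further pyrazole, itself fused to a lactam ring. A different ring set makes up `[C:9](=[O:11])([NH:7][c:10]1c(C)cc(C)cc1)c1cc2c(ccc(Nc3nccc(-c4cnccc4)n3)c2)[nH]1`, case B: a dimethylphenyl ring carries the amide nitrogen, the amide carbonyl sits on an indole at the carbon beside the indole ring nitrogen, and the benzene half of that indole bears a secondary amine bridge to a pyrimidine, which in turn holds a pyridine. In each the step is a turn about the carbon-nitrogen bond of an N-aryl amide. The drawings share a common frame around that axis: the amide nitrogen holds a single hydrogen and an aromatic ring carbon, while the carbonyl carbon holds its oxygen and a carbon of a second aromatic ring, with a heteroatom beside the point of attachment. The source of both geometries and energies is a neural network potential named OrbMol v2. The neighbours of the axis differ. In case A, N5 sits on C4 of the pyrazole, and a ring carbon beside C4 is a fusion atom that bears the lactam carbonyl; at the other end, C6 sits on the furan carbon bonded to the ring oxygen O2. In case B, N7 sits on C10 of the benzene ring, and a ring carbon beside C10 holds a methyl group; at the other end, C9 sits on the indole carbon bonded to the ring nitrogen, which carries its own hydrogen. The positions on nitrogen are followed against the carbonyl oxygen. C4 and H5 of case A trade places: C4 is on the side of O3 at the start, H5 at the end. N5-C4 of case A turns as well on the way. C6-N5 of case A reads 1.44 Å at the saddle point, against 1.36 Å at the start and 1.37 Å at the end. At the saddle point H5···O2 of case A comes to 3.4 Å; it is 2.3 Å at the start and 3.8 Å at the end. OrbMol v2 stands in for ωB97M-V/def2-TZVPD. The named atoms on nitrogen in the second amide are again a hydrogen and an aromatic ring carbon, with O11 as the reference on the carbonyl carbon. H7 and C10 of case B trade places: H7 is on the side of O11 at the start, C10 at the end. C10-N7 of case B turns as well on the way. C9-N7 of case B reads 1.44 Å at the saddle point, against 1.36 Å at the start and 1.36 Å at the end. Values are gas-phase electronic energy, counted from the starting form. The rotations pass over a saddle point 19.7 kcal/mol above the start for case A and a barrier of 14.4 kcal/mol for case B. Each barrier comes from one starting conformer only. The end of case A lies 7.0 kcal/mol above the start. End minus start of case B comes to 0.4 kcal/mol, and the two count as level. A single transition state was located for each molecule, and others may exist. Set side by side, the paths involve the same bond type and the same pair of turning bonds at the amide nitrogen. Case B passes over a barrier 5.3 kcal/mol lower than that of case A. The rings flanking the axis differ at both ends: pyrazole and furan in case A, benzene and indole in case B, with the lactam carbonyl and the methyl group as distinct neighbours. These are different molecules, so a gap in barrier need not come from the axis alone.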